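A: `[Pd+:1](<-[OH:4][B-:6](O)(O)[c:2]1ccc(cc1)F)(<-[P:5](C(C)(C)C)(C(C)(C)C)c1c(cccc1)-c1ccccc1)[c:3]1sc(cn1)C[S@](=O)(=NC#N)C>>[Pd:1](<-[OH:4][B:6](O)O)([c:3]1sc(cn1)C[S@@](=NC#N)(=O)C)([c:2]1ccc(cc1)F)<-[P:5](C(C)(C)C)(c1ccccc1-c1ccccc1)C(C)(C)C`

B: Begin at the fluorine, on a benzene ring across from C2. The next atom out from that ring is B6, with three oxygens around it, the hydroxyl O4 among them. O4 gives both electrons to Pd1. At the start C2 is bound to B6 and already reaches the fourth site on Pd1.

A: Who else sits on the metal?

B: The phosphine is biphenylyl di-tert-butylphosphine, bound through P5. Pd1 also holds C3, a thiazole carbon between the ring sulfur and the ring nitrogen. At the far side of that ring, a methylene leads to a second sulfur, which carries an oxygen, a methyl group and a nitrogen with a cyano group. That side chain keeps all its bonds through the step.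

A: What kind of step is this?

B: The drawing shows a transmetalation from boron to palladium.

A: Where do the numbers come from?

B: Both geometries and energies stem from a neural network potential, OrbMol v2.

A: A forecaster looked at the drawing alone and saw a cationic palladium whose borate was already leaning in, which left the aryl group little distance to travel and the ring of Pd1, O4, B6 and C2 pre-organised. The fluorine seemed to take a little from the nucleophilicity of the aryl group, yet the negative charge of the borate and the strongly electrophilic metal promised a small barrier. Ring strain and the tert-butyl groups were counted as some added cost. Loss of the internal charge separation and a strong new metal-aryl bond made the step look clearly downhill, although neutral boric acid was a weak donor, the aryl group sat opposite the phosphine, and the remote side chain seemed to count for little. An exothermic step with a low barrier then suggested an early saddle point, with the bond from C2 to boron only moderately stretched and the bond from palladium to C2 still long.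

B: This is one step of the cycle, from a complex taken as formed.

A: What happens along the path?

B: The bond Pd1-C2 is completed, and C2-B6 is lost. Pd1-C2 reads 2.15 Å at the saddle point, against 2.39 Å at the start and 2.02 Å at the end. The guess of 2.28 Å for the forming bond at the transition state was 0.13 Å too long. At the start C2-B6 is 1.65 Å, at the transition state 1.97 Å. On the breaking bond at the transition state the forecaster named 1.85 Å, which is 0.12 Å too short.

A: How is the metal arranged at the top?

B: Around Pd1, C2 faces P5 and O4 faces C3 at the saddle point. Pd1-O4 is 2.10 Å at the start and 2.13 Å at the saddle. At the start the angle Pd1-C2-B6 is 86°, at the saddle point 81°.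

A: And boron?

B: At the start the sum of the three oxygen-boron-oxygen angles at B6 is 329°, at the transition state 341°, at the end 360°. At the saddle point B6-O4 measures 1.49 Å; it is 1.56 Å at the start and 1.40 Å at the end.

A: What was the model trained on?

B: The potential was trained to match ωB97M-V in def2-TZVPD.

A: Now the energies?

B: Gas-phase electronic energy is meant, counted from the first minimum, where nothing else is named. The path climbs over an 11.1 kcal/mol barrier in electronic energy. The path was followed from a single starting conformer. The guess for the barrier in electronic energy, 8.0 kcal/mol, was 3.1 kcal/mol too low. The same crossing carries a free energy barrier of 10.9 kcal/mol at 298 K (low modes treated after Grimme).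

A: And the overall balance?

B: The end lies 8.2 kcal/mol below the start in electronic energy. The forecast of -18.0 kcal/mol for end minus start in electronic energy lay 9.8 kcal/mol too low. The end faces a return barrier of 19.3 kcal/mol in electronic energy. In free energy at 298 K the end lies at -9.2 kcal/mol against the start.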